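How much does the barrier for this step depend on the level of theory I pick?

Start with the bonds in `CC1(C)C[C@H:7]2[CH:4]=[N:2][C@:3]1(C)[N:6]=[N:5]2>>CC1(C)C[CH:7]=[CH:4][N:2]=[C:3]1C.[N:5]#[N:6]`. C3-N6 and N5-C7 have to break, and those are the two bonds that break. C3-N2 rises to a double bond, C7-C4 rises to a double bond, and C4-N2 drops to a single bond. N6-N5 rises to a triple bond and leaves as dinitrogen. As drawn, from left to right, this step is a retro-Diels-Alder loss of dinitrogen from the bicyclic adduct of an azine and an alkene.

Now look at the reactant. C3 and C7 are the bridgeheads, and three bridges of two atoms each run between them: N6 with N5, N2 with C4, and the dimethyl carbon with its neighbouring methylene. C3 also carries a methyl group. Once the nitrogen bridge has gone, a six-membered ring remains, made of C3, N2, C4, C7, the methylene and the dimethyl carbon.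

Your question concerns one saddle point. That saddle point and the minima on both sides were optimised at B3LYP-D3(BJ)/def2-SVP, and every other level here is a single point on those geometries. How high is the barrier at the level of those geometries? What do the other levels give for these same structures? How far does each one stand from the first number?

Barriers are counted from the reactant at its lowest located minimum; unless something else is named they are given in electronic energy, in the gas phase, at B3LYP-D3(BJ)/def2-SVP. For this loss of dinitrogen, the calculation arrives at a 6.8 kcal/mol barrier in electronic energy above the reactant at its lowest located minimum at B3LYP-D3(BJ)/def2-SVP in the gas phase. Stay with one functional and change only the basis set. On those geometries the result is a 6.6 kcal/mol barrier in electronic energy above the reactant at its lowest located minimum at B3LYP-D3(BJ)/6-31G(d)//B3LYP-D3(BJ)/def2-SVP in the gas phase. Another basis set brings, on the same geometries, a 5.5 kcal/mol barrier in electronic energy above the reactant at its lowest located minimum at B3LYP-D3(BJ)/def2-TZVP//B3LYP-D3(BJ)/def2-SVP in the gas phase. Now keep that basis set and change the functional. On those geometries again, the result comes to a 10.3 kcal/mol barrier in electronic energy above the reactant at its lowest located minimum at ωB97X-D/def2-TZVP//B3LYP-D3(BJ)/def2-SVP in the gas phase.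

The step as a whole can be taken through the same levels. Its starting value is a -31.9 kcal/mol reaction energy in electronic energy between the separate, relaxed molecules of the two sides at B3LYP-D3(BJ)/def2-SVP in the gas phase. The first of the other levels gives a -30.2 kcal/mol reaction energy in electronic energy between the separate, relaxed molecules of the two sides at B3LYP-D3(BJ)/6-31G(d)//B3LYP-D3(BJ)/def2-SVP in the gas phase. The second gives a -38.1 kcal/mol reaction energy in electronic energy between the separate, relaxed molecules of the two sides at B3LYP-D3(BJ)/def2-TZVP//B3LYP-D3(BJ)/def2-SVP in the gas phase. The third gives a -36.0 kcal/mol reaction energy in electronic energy between the separate, relaxed molecules of the two sides at ωB97X-D/def2-TZVP//B3LYP-D3(BJ)/def2-SVP in the gas phase.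

Now return to the barrier and take the other levels again, in the same order. For the first of them, in electronic energy in the gas phase, the change from B3LYP-D3(BJ)/def2-SVP to B3LYP-D3(BJ)/6-31G(d)//B3LYP-D3(BJ)/def2-SVP moves the barrier, counted from the reactant at its lowest located minimum, by 0.2 kcal/mol, which counts as about the same. For the second, in electronic energy in the gas phase, the change from B3LYP-D3(BJ)/def2-SVP to B3LYP-D3(BJ)/def2-TZVP//B3LYP-D3(BJ)/def2-SVP lowers the barrier, counted from the reactant at its lowest located minimum, by 1.4 kcal/mol. And for the third, in electronic energy in the gas phase, the change from B3LYP-D3(BJ)/def2-SVP to ωB97X-D/def2-TZVP//B3LYP-D3(BJ)/def2-SVP raises the barrier, counted from the reactant at its lowest located minimum, by 3.5 kcal/mol.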